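What bonds change in the step `NC(N)(C[CH2:3]O)[C:2](O)=[O:7]>>NC1(N)C[CH:3](O)[C:2]1(O)[OH:7]`, and how high is its barrier? The reactant `NC(N)(C[CH2:3]O)[C:2](=[O:7])O` is a neutral, open-chain carboxylic acid with a chain of four carbon atoms. C2 is the carbon of the acid group: it bears a hydroxyl group and is double-bonded to O7. Next to C2 stands a carbon that carries two amino groups. That carbon is joined through a methylene group to C3, the other end of the chain. C3 bears a hydroxyl group, H3 and one further hydrogen. What is called its class here: steps of two public data sets, computed anew, whose bonds form, break and change in order between the same elements and in the same pattern as this one's.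

The step starts from one molecule, and both new bonds are drawn within it. Two bonds form and one breaks. C3-C2 forms and joins the two ends of the chain. C3-H3 breaks, and O7-H3 forms, which places H3 on the oxygen of the acid group that carried the double bond. C2-O7 drops to a single bond. The carbon that gives up H3 is the carbon that bonds to C2 in the same step. At the saddle point the reacting atoms C3, H3, O7 and C2 form a ring of four atoms. The two amino groups, the methylene group and the hydroxyl groups already present on C2 and C3 stay attached as drawn. The product `NC1(N)C[CH:3](O)[C:2]1(O)[OH:7]` is a cyclobutane, and its new ring of four carbon atoms holds the methylene group and the carbon with the two amino groups. C2 now bears two hydroxyl groups, and C3 bears a hydroxyl group and one hydrogen.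

Counted from the minimum at the reactant end of the path: electronic energies, gas phase, geometries from B3LYP-D3(BJ)/def2-SVP throughout. 90.8 kcal/mol at B3LYP/def2-SVP, 90.8 kcal/mol at B3LYP-D3(BJ)/def2-SVP: this step's barrier moves by 0.0 kcal/mol between the two. Its class, 95 steps computed alike, has a median of -0.5 kcal/mol for that change, with eight of ten from -1.4 kcal/mol to 0.0 kcal/mol: this step lies at the upper edge of that span. A small median move, -0.5 kcal/mol: what counts on a next step of this class computed alike is the allowance, 0.9 kcal/mol around the barrier at B3LYP/def2-SVP with the median added: it held in eight of ten or more of these steps. For this step the sum is 90.3 kcal/mol and the barrier at B3LYP-D3(BJ)/def2-SVP 90.8 kcal/mol: 0.5 kcal/mol apart, within the allowance; with nothing added the two barriers lie 0.0 kcal/mol apart; this step is one of the 95 steps counted.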